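Notes to self on the azide plus vinyl acetal step. The forecaster's first thought was that both new bonds should form in a single transition state. It reasoned that the barrier would be paid for by bending the linear three-nitrogen unit and the flat alkene toward the shape of the ring.

On the barrier, the forecaster reasoned that neither substituent should do a great deal. It thought the cyanomethyl group on the nitrogen end would pull electrons through its saturated carbon, and that this should make the climb somewhat easier than for a plain alkyl analogue. The forecaster judged the acetal carbon next to the alkene to be weakly withdrawing as well, and it expected the alkene to be neither helped nor hurt by it. It concluded that the barrier should lie in the usual range for such additions to simple alkenes, toward the bottom of that range.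

On the lengths, the forecaster expected two unequal distances. It mistook the terminal nitrogen for the more nucleophilic end, which in an azide is the substituted nitrogen, and thought that the terminal nitrogen's bond to the unsubstituted alkene carbon should be the shorter one at the saddle point. The forecaster reasoned that the bond between the substituted nitrogen and the acetal-bearing carbon would have the weaker overlap and should stay longer. It pictured both distances as still long while the pi systems would already be bent, and it concluded that the transition state should be central.

Now the structures, for my own bookkeeping. The labelled reaction is `N#CC[N:3]=[N+:4]=[N-:7].COC(OC)[CH:5]=[CH2:2]>>COC(OC)[C@H:5]1[N:3](CC#N)[N:4]=[N:7][CH2:2]1`. To fix the names: partner A is `N#CC[N:3]=[N+:4]=[N-:7]`, which bears N3, N4 and N7, and partner B is `[CH2:2]=[CH:5]C(OC)OC`, which bears C2 and C5. As drawn, N3-C5 forms and N7-C2 forms, and the product `COC(OC)[C@@H:5]1[CH2:2][N:7]=[N:4][N:3]1CC#N` holds a ring of five atoms. N3 keeps its cyanomethyl group, and C5 keeps the carbon with the two methoxy groups. In the drawing, C5-C2 drops to a single bond, and so does N3-N4.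

Geometry comes next. The reacting atoms form a ring of five atoms at the saddle point, and the path runs in one stage. The optimised saddle point has a single imaginary frequency of 359i cm-1. Its substituted side shows N3-C5 at 2.18 Å at the transition state. The forecast of 2.30 Å for N3-C5 is 0.12 Å longer than the calculated value and counts as a hit. On the other side of the ring I find N7-C2 at 2.16 Å. For this terminal contact, the forecast of 2.12 Å for N7-C2 is 0.04 Å shorter than the calculated value and counts as a hit. For reference, the finished ring has N3-C5 at 1.47 Å at the product end of the path and N7-C2 at 1.48 Å.

Before any energy, the convention: unless something else is named, an energy here is an electronic energy at ωB97M-V/def2-TZVP on geometries from B3LYP-D3(BJ)/def2-SVP in the gas phase, and a barrier is counted from the complex of the two partners. What does bending each partner cost? Bending the azide takes 20.0 kcal/mol of electronic energy to distort partner A into its transition-state shape at B3LYP-D3(BJ)/def2-SVP in the gas phase. For the alkene the calculation gives 5.8 kcal/mol of electronic energy to distort partner B into its transition-state shape at B3LYP-D3(BJ)/def2-SVP in the gas phase. Set against these two costs is an electronic interaction energy of -19.7 kcal/mol between the two distorted partners at the transition state at B3LYP-D3(BJ)/def2-SVP in the gas phase. The choice of functional is worth a note of its own: keeping the structures of the saddle point and of the minima on both sides as B3LYP-D3(BJ)/def2-SVP gave them, the barrier in electronic energy above the complex of the two partners in the gas phase is 15.7 kcal/mol at B3LYP-D3(BJ)/def2-SVP, 14.4 kcal/mol at B3LYP-D3(BJ)/6-31G(d), 17.4 kcal/mol at PBE0-D3(BJ)/def2-TZVP, 19.2 kcal/mol at ωB97X-D/def2-SVP and 20.3 kcal/mol at ωB97M-V/def2-TZVP. The one to keep is a 20.3 kcal/mol barrier in electronic energy above the complex of the two partners at ωB97M-V/def2-TZVP//B3LYP-D3(BJ)/def2-SVP in the gas phase. The blind forecast of 21.0 kcal/mol for the barrier in electronic energy above the complex of the two partners at ωB97M-V/def2-TZVP//B3LYP-D3(BJ)/def2-SVP in the gas phase lies 0.7 kcal/mol over the calculated value and counts as a hit. The other end of the path gives a reaction energy in electronic energy between the minima at the two ends of the path at ωB97M-V/def2-TZVP//B3LYP-D3(BJ)/def2-SVP in the gas phase that comes to -30.8 kcal/mol.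

Finally, how far along is the saddle point? A note on definitions: bond orders are Wiberg bond orders in the IAO basis and charges are IAO charges, at B3LYP-D3(BJ)/def2-SVP. The new contacts carry a bond order of 0.30 for N3-C5 at the transition state and a bond order of 0.35 for N7-C2. The old pi framework shows a bond order of 1.57 for C5-C2 and a bond order of 1.41 for N3-N4. Averaging over the new bonds, the two forming bonds have made 33% of their change in bond order on average. As to where that places the saddle point on the path, the blind forecast that the transition state would be central does not hold: this is an early transition state.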